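The bonds to make in `C[C:8]#[N+:5][CH2-:2].FC(F)(F)[C:7]1=[CH:3]CCCC1>>C[C:8]1=[N:5][CH2:2][C@H:3]2CCCC[C@@:7]12C(F)(F)F` are C8-C7 and C2-C3. As drawn, from left to right, this step is a 1,3-dipolar cycloaddition of a nitrile ylide to an alkene. The ylide is a short chain: a methyl group on C8, a triple bond from C8 to N5, and N5 joined to the methylene carbon C2. N5 carries the formal plus charge and C2 the formal minus charge. The alkene is a cyclohexene, a six-membered ring with its double bond between C7 and C3. C7 carries a trifluoromethyl group and no hydrogen, while C3 carries one hydrogen. As drawn, the methyl-bearing C8 joins the trifluoromethyl-bearing C7, and the methylene carbon C2 joins C3. C7-C3 drops to a single bond, the triple bond of the ylide appears as a double bond in the product, and both formal charges are gone. The new ring has five members, C8, N5, C2, C3 and C7, and shares C7-C3 with the six-membered ring. C7 is now a quaternary stereocentre, C3 is a stereocentre bearing one hydrogen, C2 is a ring methylene between N5 and C3, and C8 is an imine carbon bearing the methyl group. Both barriers count from the separated molecules, at B3LYP-D3(BJ)/def2-SVP in the gas phase, with geometries and harmonic frequencies of that level; in this class two molecules meet at the saddle point. To the electronic barrier is added the change in zero-point energy, the energy that a molecule's vibrations keep even at absolute zero. This step has an electronic barrier of 2.4 kcal/mol; with zero-point energy it stands at 3.4 kcal/mol: a correction of +1.0 kcal/mol. The class is counted over 250 steps: their median correction is +1.2 kcal/mol, and four in five of them fall between +0.9 kcal/mol and +1.6 kcal/mol; the step told here lies inside that range. Adding 1.2 kcal/mol to the electronic barrier of each of these steps gave the one with zero-point energy to within 0.4 kcal/mol in at least four cases in five: the margin to keep. The rule's answer for this step is 3.6 kcal/mol, the calculated barrier 3.4 kcal/mol; they part by 0.2 kcal/mol: inside the margin.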